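A: Which number is "the barrier" for this ketene, when one saddle point can be quoted as several?

B: Start with the drawing: `O=[C:7]=[CH:4]/[CH:9]=[CH:3]\[CH:6]=[CH:2]\C1CCC1>>O=[C:7]1[CH:4]=[CH:9][CH:3]=[CH:6][C@H:2]1C1CCC1`. C7 carries the oxygen and is double-bonded to C4. C2 carries the cyclobutyl group. Four carbons, C4, C9, C3 and C6, link C7 to C2. The new bond is C7-C2, so a ring closes. C7-C4, C9-C3 and C6-C2 each drop to a single bond, and C4-C9 and C3-C6 each rise to a double bond.

As drawn, from left to right, this step is a six-electron ring closure of a dienylketene to a cyclohexa-2,4-dienone.

Two questions stand open. How high is the climb to the saddle point? And how far does that figure move when the structures stay put and the energy is taken at another level of theory?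

Any figure needs its convention first: energies are given in electronic energy at ωB97M-V/def2-TZVP//B3LYP-D3(BJ)/def2-SVP in the gas phase and a barrier is counted from the minimum at the reactant end of the path, unless something else is named. The calculation gives this closure a barrier of 9.9 kcal/mol in electronic energy above the minimum at the reactant end of the path at ωB97M-V/def2-TZVP//B3LYP-D3(BJ)/def2-SVP in the gas phase.

Now keep those structures and change only the way the energy is worked out. With the saddle point and the minima on both sides kept as optimised at B3LYP-D3(BJ)/def2-SVP, the barrier in electronic energy above the minimum at the reactant end of the path in the gas phase comes to 6.0 kcal/mol at B3LYP-D3(BJ)/def2-SVP, 7.0 kcal/mol at B3LYP/6-31G(d), 5.7 kcal/mol at B3LYP-D3(BJ)/6-31G(d), 8.9 kcal/mol at ωB97X-D/def2-SVP and 9.9 kcal/mol at ωB97M-V/def2-TZVP.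

Each of these levels can then be held, one pair at a time, against the level that produced the geometries. Here is the first pair: set against B3LYP-D3(BJ)/def2-SVP, B3LYP/6-31G(d)//B3LYP-D3(BJ)/def2-SVP moves the barrier, counted from the minimum at the reactant end of the path, by 1.0 kcal/mol: the two values count as about the same; both barriers are in electronic energy in the gas phase. The second pair keeps the same reference: set against B3LYP-D3(BJ)/def2-SVP, B3LYP-D3(BJ)/6-31G(d)//B3LYP-D3(BJ)/def2-SVP moves the barrier, counted from the minimum at the reactant end of the path, by 0.3 kcal/mol: the two values count as about the same; both barriers are in electronic energy in the gas phase. The third pair uses that reference again: set against B3LYP-D3(BJ)/def2-SVP, ωB97X-D/def2-SVP//B3LYP-D3(BJ)/def2-SVP raises the barrier, counted from the minimum at the reactant end of the path, by 2.9 kcal/mol; both barriers are in electronic energy in the gas phase.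

That leaves the question of where the step leads, once the ring has closed. The closure has a -27.2 kcal/mol reaction energy in electronic energy between the minima at the two ends of the path at B3LYP-D3(BJ)/def2-SVP in the gas phase. The step ends with a -27.6 kcal/mol reaction energy in electronic energy between the minima at the two ends of the path at ωB97M-V/def2-TZVP//B3LYP-D3(BJ)/def2-SVP in the gas phase.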